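For the reaction `COC[CH2:1][OH:3].C[C:4](C(F)(F)F)=[O:8]>>COC[CH:1]=[O:3].C[C@H:4](C(F)(F)F)[OH:8]`, which bonds change, how high is the barrier of the step, and where does that barrier stand among steps of its class?

H1-C4 and H3-O8 have to be made, H1-C1 and O3-H3 have to be broken, C1-O3 rises to a double bond, and C4-O8 drops to a single bond. The step drawn here, read from left to right, is an uncatalysed transfer of two hydrogens from an alcohol to a carbonyl group.

The alcohol is `COC[CH2:1][OH:3]`, a two-carbon chain with a hydroxyl group at one end and a methoxy group at the other. Its reacting carbon, C1, carries O3, H1, a second hydrogen that bears no label, and the methylene group joined to the methoxy oxygen. O3 carries H3, so the two hydrogens on the move sit on neighbouring atoms of the alcohol. The methoxy oxygen stands on the carbon next to C1 and has no bond on the list of changes.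

The carbonyl partner is the ketone `C[C:4](=[O:8])C(F)(F)F`. Its C4 is double-bonded to O8 and carries a methyl group and a trifluoromethyl group, and neither C4 nor O8 has a hydrogen as drawn. Both molecules are neutral. H1 travels from carbon to carbon, and H3 travels from oxygen to oxygen.

One product is the aldehyde `COC[CH:1]=[O:3]`, in which C1 keeps its unnamed hydrogen and its methylene neighbour. The other is the alcohol `C[C@@H:4]([OH:8])C(F)(F)F`, in which C4 now bears four different groups and is drawn with one definite configuration.

Barriers from the separated molecules, in electronic energy, in the gas phase, on geometries optimised at B3LYP-D3(BJ)/def2-SVP. Between B3LYP/def2-SVP and B3LYP-D3(BJ)/def2-SVP this step's barrier moves by -5.6 kcal/mol: from 25.8 kcal/mol to 20.2 kcal/mol. In its class, 123 steps computed alike, the same change comes to -4.9 kcal/mol in the median and to between -6.3 kcal/mol and -3.9 kcal/mol in eight of ten: this step lies inside that span. A next step of this class computed alike: its barrier at B3LYP/def2-SVP plus the class's median, give or take 1.4 kcal/mol, is what to expect at B3LYP-D3(BJ)/def2-SVP: it held in eight of ten or more of these steps. On this step itself 25.8 kcal/mol with the median added gives 20.9 kcal/mol, 0.7 kcal/mol from the 20.2 kcal/mol at B3LYP-D3(BJ)/def2-SVP: within that allowance; with nothing added the two barriers lie 5.6 kcal/mol apart; this step is one of the 123 steps counted. With the geometries unchanged, a better level, ωB97M-V/def2-TZVP, gives this step a barrier of 30.1 kcal/mol.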